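For the step `[CH:3]#[N+:5][CH2-:7].FC[C:2]#[CH:9]>>FC[C:2]1=[CH:9][CH:3]=[N:5][CH2:7]1`, which bonds change, and how high is its barrier? In `[CH:3]#[N+:5][CH2-:7]`, C3 carries one hydrogen and is triply bonded to N5, which bears a formal positive charge, while C7 is a methylene end bearing a formal negative charge. In `[CH:9]#[C:2]CF`, C9 is the terminal alkyne carbon with one hydrogen, and C2 carries the fluoromethyl group. As drawn, from left to right, this step is a 1,3-dipolar cycloaddition of a nitrile ylide to an alkyne. Two bonds form: C3-C9 joins the hydrogen-bearing carbon of the ylide to the terminal alkyne carbon, and C7-C2 joins the methylene end to the substituted alkyne carbon. C9-C2 is a triple bond in `[CH:9]#[C:2]CF` and a double bond in `FC[C:2]1=[CH:9][CH:3]=[N:5][CH2:7]1`. The new five-membered ring of that product runs through C2, C9, C3, N5 and C7, carries no formal charge, and has a carbon-nitrogen double bond at C3. Electronic energies in the gas phase, barriers from the separated molecules; both levels on geometries from B3LYP-D3(BJ)/def2-SVP. 8.8 kcal/mol at B3LYP/def2-SVP, 4.1 kcal/mol at B3LYP-D3(BJ)/def2-SVP: this step's barrier moves by -4.7 kcal/mol between the two. Its class, 143 steps computed alike, has a median of -6.3 kcal/mol for that change, with eight of ten from -9.1 kcal/mol to -5.2 kcal/mol: this step lies over the upper end of that span. For a next step of this class computed alike, add the class's median to its barrier at B3LYP/def2-SVP and allow 2.8 kcal/mol either way for the barrier at B3LYP-D3(BJ)/def2-SVP: eight of ten or more of the counted steps lay inside. Left as it stands, this step's 8.8 kcal/mol at B3LYP/def2-SVP lies 4.7 kcal/mol from its barrier at B3LYP-D3(BJ)/def2-SVP; with the median added the sum reads 2.5 kcal/mol and misses by 1.6 kcal/mol: within the allowance; the allowance is the greater distance from the median to an end of the span, so a step past the end nearer the median may still lie within it. This step is one of the 143 steps counted.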